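`COC(=O)[N-:4]/[N+:9](C)=[N:8]/C.N#C[C:3](C#N)=[CH2:2]`

Study notes on the azimine and the alkene. Start with what sits where. The azimine is a chain of three nitrogens, N4, N9 and N8, with N9 in the middle. N4 is an end of the chain: it carries the methyl ester group, through the carbonyl carbon, and the formal negative charge. N9 carries a methyl group and the formal positive charge. N8, the other end, carries a methyl group and is double-bonded to N9. In the alkene, C3 carries two cyano groups, and C2 is a plain methylene end, double-bonded to C3.

The step as drawn: `COC(=O)[N-:4]/[N+:9](C)=[N:8]/C.N#C[C:3](C#N)=[CH2:2]>>COC(=O)[N:4]1[N:9](C)[N:8](C)[C:3](C#N)(C#N)[CH2:2]1`. The step drawn here, read from left to right, is a 1,3-dipolar cycloaddition of an azimine to an alkene.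

Reading the two sides against each other: two bonds form, the new bonds N8-C3 and N4-C2. N8-N9 drops to a single bond, and C3-C2 drops to a single bond. The product has a five-membered ring and no formal charges. The ester group, both methyl groups and both cyano groups stay on the atoms that carried them in the drawing of the left side. Open for me: the height of the transition state, its place on the path, and the sequence of the two new bonds.

Energies are given in electronic energy at B3LYP-D3(BJ)/def2-SVP in the gas phase, unless something else is named, and a barrier is counted from the complex of the two partners. Also, by bond order is meant the Wiberg bond order in the IAO basis, by charge the IAO charge.

Now follow the path, with an eye on N8 and C3, and on N4 and C2: at 2% of the stretch of the path in which the bonds change the electronic energy at B3LYP-D3(BJ)/def2-SVP in the gas phase is 0.8 kcal/mol above the complex of the two partners, with N8-C3 at 2.79 Å (bond order 0.05), N4-C2 at 2.31 Å (0.18).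

How high is the transition state? The calculation finds a barrier of 2.8 kcal/mol in electronic energy above the complex of the two partners at B3LYP-D3(BJ)/def2-SVP in the gas phase. Beside it stands a barrier of 4.9 kcal/mol in electronic energy above the complex of the two partners at ωB97M-V/def2-TZVP//B3LYP-D3(BJ)/def2-SVP in the gas phase.

Where does the transition state lie? The transition state comes at 26% of the stretch of the path in which the bonds change. Judged by how far the bond changes have come, the transition state is early.

Which of the two new bonds has come further at that point? At the transition state, N4-C2 is further along than N8-C3.

And over the whole path, do the two bonds change together or one after the other? Along the path N8-C3 lags behind N4-C2. The path runs in two stages through a single transition state, with no minimum between them. For the two new bonds, N4-C2 reaches half of its change at 30% of the stretch of the path in which the bonds change, and N8-C3 reaches half of its change at 77% of that stretch.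

Now N8 and C3 once more, with N4 and C2 beside them: at 74% of the stretch of the path in which the bonds change the electronic energy at B3LYP-D3(BJ)/def2-SVP in the gas phase is 4.4 kcal/mol below the complex of the two partners, with N8-C3 at 2.07 Å (bond order 0.45), N4-C2 at 1.51 Å (0.90).

At 74% of that stretch the path is not yet at its end: the energy there lies 15.5 kcal/mol above the minimum at the product end of the path. The calculation gives a reaction energy of -19.9 kcal/mol in electronic energy between the minima at the two ends of the path at B3LYP-D3(BJ)/def2-SVP in the gas phase.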